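`COC/[CH:2]=[CH:5]\[CH2:4][O:6][C:1]#[N:8]`

A: A methoxymethyl group sits on C2, which is double-bonded to C5. C5 is joined to C4, which carries the cyanate oxygen O6, and O6 is joined to C1, which is triple-bonded to N8. The step as drawn is `COC/[CH:2]=[CH:5]\[CH2:4][O:6][C:1]#[N:8]>>COC[C@H:2]([CH:5]=[CH2:4])[N:8]=[C:1]=[O:6]`.

B: Which bonds must change?

A: N8-C2 forms and O6-C4 breaks. C5-C2 drops to a single bond, C1-N8 drops to a double bond, C4-C5 rises to a double bond, and C1-O6 rises to a double bond. The step drawn here, read from left to right, is a [3,3]-sigmatropic rearrangement of an allylic cyanate or thiocyanate to an isocyanate or isothiocyanate.

B: What would one expect from the structures alone?

A: The forecaster reasoned that the electrons would move round the cyclic array in one event. No charged or radical species should be able to rest along the way, so the path should run in a single stage through one transition state.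

B: And its position, and the barrier?

A: The forecaster judged that the oxygen-carbon bond of a cyanate would be weak next to the isocyanate formed, so the step should be markedly exothermic. A strongly driven step should have an early transition state and a barrier held down by the same driving force.

B: Which bond should move first?

A: The forecaster thought that the breaking bond would be the softer and more polarized one. The nitrogen lone pair would feed toward C2 only once O6 began to release C4, so O6-C4 would change before N8-C2.

B: Then the calculation. What are its terms?

A: What follows is electronic energy at B3LYP-D3(BJ)/def2-SVP in the gas phase, with each barrier counted from the minimum at the reactant end of the path, wherever nothing else is named. By bond order is meant the Wiberg bond order in the IAO basis, by charge the IAO charge.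

B: How long are N8-C2 and O6-C4 on the climb?

A: 3% into the stretch of the path in which the bonds change, the electronic energy at B3LYP-D3(BJ)/def2-SVP in the gas phase stands at 8.0 kcal/mol above the minimum at the reactant end of the path; N8-C2 is 2.72 Å long (bond order 0.03), O6-C4 is 1.59 Å long (0.74).

B: Where does the transition state lie?

A: The transition state comes at 29% of the stretch of the path in which the bonds change. Look again at N8-C2 and O6-C4: 29% into the stretch of the path in which the bonds change, the electronic energy at B3LYP-D3(BJ)/def2-SVP in the gas phase stands at 14.8 kcal/mol above the minimum at the reactant end of the path; N8-C2 is 2.44 Å long (bond order 0.17), O6-C4 is 2.01 Å long (0.36). As for its place on the way, the blind forecast that the transition state would be early holds: early or late is judged here by the bond orders: on average the two forming and breaking bonds have come 37% of their way at the transition state (early under 40%, late over 60%), which makes it early; the place on the way, in per cent of the stretch, is a second measure.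

B: Do N8-C2 and O6-C4 change together or one after the other?

A: The blind forecast that O6-C4 would change before N8-C2 along the path holds: along the path O6-C4 changes before N8-C2. O6-C4 has made half of its change by 24% of the stretch of the path in which the bonds change, and N8-C2 has made half of its change by 58% of that stretch.

B: How high is the climb?

A: The calculation gives an 18.9 kcal/mol barrier at ωB97M-V/def2-TZVP//B3LYP-D3(BJ)/def2-SVP in the gas phase, in electronic energy, above the minimum at the reactant end of the path. Next comes a 14.8 kcal/mol barrier at B3LYP-D3(BJ)/def2-SVP in the gas phase, in electronic energy, above the minimum at the reactant end of the path. The blind forecast of 23.0 kcal/mol for the barrier in electronic energy above the minimum at the reactant end of the path at B3LYP-D3(BJ)/def2-SVP in the gas phase proved 8.2 kcal/mol too high.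

B: How many stages does the path have?

A: The blind forecast that the path would run in one stage holds: the path has a single stage.

B: And how far does the transition state stand from the product end?

A: At 29% of the stretch of the path in which the bonds change, the path is not yet at its end: the energy there lies 46.9 kcal/mol above the minimum at the product end of the path. The path carries a reaction energy of -32.1 kcal/mol at B3LYP-D3(BJ)/def2-SVP in the gas phase, in electronic energy, between the minima at the two ends of the path.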